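The forecaster could see the structures of the two reactants and of the product, the bonds that change, the level of theory and the medium. It could see no number of the calculation: no energy, no length, no bond order and no charge. The reaction as drawn is `[C-:8]#[O+:6].C=[C:7](C)/[CH:5]=C\N>>C=[C:7](C)[C:8](=[O:6])/[CH:5]=C\N`. Partner A is `[C-:8]#[O+:6]`, which bears O6 and C8, and partner B is `C=[C:7](C)/[CH:5]=C\N`, which bears C5 and C7. In the drawing of partner B, C5 and C7 are joined by a single bond. C7 also bears a methyl group and a methylene end. C5 belongs to a second double bond, and the other carbon of that double bond bears the amino group. In the product, C8 stands between C7 and C5 and bears O6, and the direct link between C7 and C5 is gone. So the carbon of partner A ends up inserted into the single bond of partner B: two bonds form and one breaks. The carbon-oxygen bond is drawn triple on one side of the reaction and double on the other.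

The forecaster pictured C8 bridging C5 and C7 while the old bond stretched. The forecaster reasoned that no strain would be relieved and that no metal would assist. It reasoned that C7-C5 would behave as a normal single bond in a conjugated system, and that the conjugation across it would be lost. The triple bond of partner A should degrade toward a carbonyl group, and the new bonds should be only partly formed at the saddle point. The forecaster inferred a figure for the barrier from these costs. The amino group should make C5 the more electron-rich end of the diene's central bond. Attack of C5 on the electrophilic C8 should then lead, so C8-C5 was expected to be shorter and better developed than C8-C7 at the saddle point. The geometry should lie roughly midway between the two ends of the path, with the breaking bond already stretched. The forecaster concluded that the transition state would be central.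

The optimised saddle point has a single imaginary frequency of 577i cm-1. Its structure has C8-C7 measuring 2.40 Å at the transition state. The forecast of 2.25 Å for C8-C7 came out 0.15 Å too short, which counts as a hit. The same structure has C8-C5 measuring 1.40 Å. The forecast of 2.05 Å for C8-C5 came out 0.65 Å too long. The product has C8-C5 measuring 1.45 Å at the product end of the path and C8-C7 measuring 1.51 Å. The old link shows C7-C5 measuring 1.47 Å at the reactant end of the path, then C7-C5 measuring 2.03 Å at the transition state.

To follow how far the bonds change, charges are IAO charges and bond orders are Wiberg bond orders in the IAO basis, at B3LYP-D3(BJ)/def2-SVP. The saddle point has C8-C7 with a bond order of 0.18 at the transition state, C8-C5 with a bond order of 1.23 and C7-C5 with a bond order of 0.37. The carbon-oxygen bond stands with C8-O6 with a bond order of 2.18. In the motion along the imaginary mode, C7-C5 makes up 97% of the stretching of the three forming and breaking bonds in the imaginary mode, and C8-C5 makes up 2% of the stretching of the three forming and breaking bonds in the imaginary mode. C8-C7 makes up 1% of the stretching of the three forming and breaking bonds in the imaginary mode. The three bonds show a synchronicity of 0.64 at the transition state. C8-C7 has covered 18% of the way to its product bond order at the transition state, and C8-C5 has covered 105% of the way to its product bond order. C7-C5 has covered 66% of the way to its product bond order. The three forming and breaking bonds have made 63% of their change in bond order on average. The blind forecast that the transition state would be central does not hold: this is a late transition state.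

Between the partners, partner A has given up 0.31 e of charge at the transition state, and partner B has taken up 0.31 e of charge at the transition state. Atom C8 shows 0.17 e on C8 at the reactant end of the path, then 0.51 e on C8 at the transition state. The frontier orbitals of the partners come next. Partner A has the HOMO of partner A at -10.3 eV at B3LYP-D3(BJ)/def2-SVP and the LUMO of partner A at -0.8 eV at B3LYP-D3(BJ)/def2-SVP. Partner B has the HOMO of partner B at -5.3 eV at B3LYP-D3(BJ)/def2-SVP and the LUMO of partner B at -0.1 eV at B3LYP-D3(BJ)/def2-SVP. The gap from the HOMO of partner B to the LUMO of partner A at B3LYP-D3(BJ)/def2-SVP, 4.4 eV, is smaller than the gap from the HOMO of partner A to the LUMO of partner B at B3LYP-D3(BJ)/def2-SVP, 10.1 eV.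

What remains is the height of the step. Barriers are counted from the complex of the two partners; unless something else is named they are given in electronic energy, in the gas phase, at ωB97M-V/def2-TZVP//B3LYP-D3(BJ)/def2-SVP. The climb can be split into the price of reshaping each partner and the interaction of the reshaped pair. The 0.4 kcal/mol of electronic energy to distort partner A, the 95.3 kcal/mol of electronic energy to distort partner B and the electronic interaction energy of -6.8 kcal/mol between them add up to the barrier of 88.9 kcal/mol in electronic energy above the separated molecules at B3LYP-D3(BJ)/def2-SVP in the gas phase. The step as a whole has a reaction energy in electronic energy between the minima at the two ends of the path at ωB97M-V/def2-TZVP//B3LYP-D3(BJ)/def2-SVP in the gas phase that comes to -13.2 kcal/mol. Its climb comes out as a barrier in electronic energy above the complex of the two partners at ωB97M-V/def2-TZVP//B3LYP-D3(BJ)/def2-SVP in the gas phase that comes to 98.8 kcal/mol. The blind forecast of 62.0 kcal/mol for the barrier in electronic energy above the complex of the two partners at ωB97M-V/def2-TZVP//B3LYP-D3(BJ)/def2-SVP in the gas phase came out 36.8 kcal/mol too low.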